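In `C[C:9](N)=[O:5].C/[N:6]=[CH:2]\C>>C[N:6]1[C:9](C)(N)[O:5][CH:2]1C` the bonds to be made are N6-C9 and C2-O5. C9-O5 drops to a single bond, and C2-N6 drops to a single bond. Sorted by what happens to the bonds, this step stands with steps that start from two molecules, from a public data set, recomputed alike, in which likewise a carbon-nitrogen bond forms, a carbon-oxygen bond forms, a carbon-nitrogen double bond becomes a single bond and a carbon-oxygen double bond becomes a single bond. The sorting looks at the changing bonds and at which of them share an atom, at nothing beyond in the molecules; the members hold up to 9 non-hydrogen atoms.

What are the two molecules? One is acetamide, a primary amide: its carbonyl carbon C9 carries a methyl group and an amino group, and O5 is bonded to C9 alone. The other is an imine: N6 carries a methyl group, and C2 carries a methyl group and one hydrogen.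

Which end of each molecule meets which? The amide carbon C9 takes the imine nitrogen, and the imine carbon C2 takes the amide oxygen. Each new bond joins a carbon of one partner to a nitrogen or oxygen of the other. At the saddle point N6, C9, O5 and C2 form a ring.

What is new in the product? It is a one-to-one adduct of the two molecules, built on a four-membered ring with its oxygen and its nitrogen opposite each other. C9 now bears the methyl group, the amino group and both ring heteroatoms, and C2 bears its methyl group, its hydrogen and the same two heteroatoms.

On geometries from B3LYP-D3(BJ)/def2-SVP throughout: electronic energies in the gas phase, with barriers from the separated molecules. This step's barrier reads 53.1 kcal/mol at B3LYP/def2-SVP and 47.2 kcal/mol at B3LYP-D3(BJ)/def2-SVP, a move by -5.9 kcal/mol. Its class, 88 steps computed alike, has a median of -4.7 kcal/mol for that change, with eight of ten from -5.9 kcal/mol to -3.9 kcal/mol: this step lies at the lower edge of that span. For a next step computed alike expect the barrier at B3LYP-D3(BJ)/def2-SVP within 1.2 kcal/mol of its barrier at B3LYP/def2-SVP plus the class's median: eight of ten or more of the counted steps lay inside. With nothing added this step's barriers at B3LYP/def2-SVP and at B3LYP-D3(BJ)/def2-SVP lie 5.9 kcal/mol apart; once the median is added the distance is 1.2 kcal/mol (the sum: 48.4 kcal/mol): within the allowance. This step belongs to the 88 steps counted.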